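How close can someone come to this barrier and this transition state from the drawn structures alone?

Let us follow a forecaster who tried exactly that. It could see the two molecules, the bonds that change, the level of theory and the medium, but it could not see a single number of the calculation. The reaction in front of it was `Cl/[CH:4]=[CH:8]/[CH:2]=[CH2:1].Fc1cc(F)cc(C[CH:6]=[O:7])c1>>Fc1cc(F)cc(C[C@H:6]2[CH2:1][CH:2]=[CH:8][C@@H:4](Cl)[O:7]2)c1`. As drawn, from left to right, this step is a hetero-Diels-Alder reaction of a diene with a heterodienophile. Partner A is `[CH2:1]=[CH:2]/[CH:8]=[CH:4]/Cl`, which bears C1, C2, C4 and C8, and partner B is `[O:7]=[CH:6]Cc1cc(F)cc(F)c1`, which bears C6 and O7.

Before any reasoning, read the drawing with me. C1 is the methylene end of the chain and C4 is the end that bears chlorine. C6 is the aldehyde carbon and O7 is its oxygen. C6 carries a methylene group that leads to a ring with two fluorines. C1-C6 forms and C4-O7 forms, so a six-membered ring closes with O7 inside it. Along the chain, C2-C8 rises to a double bond. C1-C2 drops to a single bond, and C8-C4 drops to a single bond as well. C6-O7 drops to a single bond too.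

Now the forecaster's thinking, starting with the height of the barrier. The forecaster reasoned that a carbonyl group would be a poor dienophile in the absence of a Lewis acid. It expected little help from the diene because chlorine on C4 should donate weakly through its lone pairs and withdraw inductively. The forecaster thought the two fluorines would pull on C6 only weakly through the methylene. It concluded that this step would have to pay the barrier of an unactivated aldehyde.

The two new bonds came next in its thinking. The forecaster reasoned that C1 would attack C6 as the nucleophilic end of the diene meeting an electrophilic carbon. It expected C1-C6 to be fairly formed at the transition state. It expected C4-O7 to stay clearly longer because oxygen should be a weaker nucleophile toward an alkene terminus. The forecaster thought chlorine on C4 would stabilise the positive character building there.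

Last came the look of the whole transition state. The forecaster pictured C1-C6 fairly formed, C4-O7 still open and the diene only partly flattened. It concluded that the transition state would stand centrally on the path.

Now we can turn to the calculation, and energy comes first. Here the level is ωB97M-V/def2-TZVP//B3LYP-D3(BJ)/def2-SVP in the gas phase, energies are told in electronic energy and a barrier is measured from the separated molecules, save where something else is named. The overall step comes with a reaction energy of -32.0 kcal/mol at ωB97M-V/def2-TZVP//B3LYP-D3(BJ)/def2-SVP in the gas phase, in electronic energy, between the separate, relaxed molecules of the two sides.

For the climb, it helps to split the cost between the two partners and see what their contact pays back. The 25.6 kcal/mol of electronic energy to distort partner A, the 17.3 kcal/mol of electronic energy to distort partner B and the electronic interaction energy of -27.7 kcal/mol between them add up to the barrier of 15.2 kcal/mol in electronic energy above the separated molecules at B3LYP-D3(BJ)/def2-SVP in the gas phase. The electronic distortion energy of partner B at B3LYP-D3(BJ)/def2-SVP in the gas phase, 17.3 kcal/mol, is smaller than that of partner A, 25.6 kcal/mol. The step then faces a 21.7 kcal/mol barrier at ωB97M-V/def2-TZVP//B3LYP-D3(BJ)/def2-SVP in the gas phase, in electronic energy, above the separated molecules. The blind forecast of 28.0 kcal/mol for the barrier in electronic energy above the separated molecules at ωB97M-V/def2-TZVP//B3LYP-D3(BJ)/def2-SVP in the gas phase turned out 6.3 kcal/mol too high.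

Let us move to the geometry of the saddle point. The transition state is endo, and its reacting atoms form a ring of six atoms. For the new carbon-carbon bond, the calculation finds a C1-C6 distance of 1.53 Å at the product end of the path and a C1-C6 distance of 1.93 Å at the transition state. The forecast of 2.05 Å for C1-C6 turned out 0.12 Å too long, which counts as a hit.

The new bond to oxygen comes out with a C4-O7 distance of 1.36 Å at the product end of the path and a C4-O7 distance of 2.16 Å at the transition state. The forecast of 2.35 Å for C4-O7 turned out 0.19 Å too long.

That leaves the question of where on the path this structure stands, and for that we need one more definition. By bond order is meant the Wiberg bond order in the IAO basis, by charge the IAO charge, at B3LYP-D3(BJ)/def2-SVP. The two new bonds show C1-C6 with a bond order of 0.53 at the transition state and C4-O7 with a bond order of 0.28. Along the old chain, the computed structure has C1-C2 with a bond order of 1.36, C2-C8 with a bond order of 1.42 and C8-C4 with a bond order of 1.46. The carbonyl bond shows C6-O7 with a bond order of 1.42.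

Between the two molecules, partner A has given up 0.24 e of charge at the transition state, and partner B has taken up 0.24 e of charge at the transition state.

Now look at the progress of the new bonds. C1-C6 stands at 53% of its change in bond order at the transition state, and C4-O7 stands at 25% of its change in bond order. On average the two forming bonds stand at 39% of their change in bond order, with a synchronicity of 0.65 at the transition state. The blind forecast that the transition state would be central does not hold: this is an early transition state.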